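Exam question: how high is the barrier of the step `CO[c:7]1[cH:5][cH:9]o[cH:8]1.C/[N:2]=[CH:6]/C1OCCO1>>CO[C:7]1=[CH:5][C@H:9]2O[C@@H:8]1[N:2](C)[C@@H:6]2C1OCCO1`, and by how much does that number differ from level to level?

As drawn, from left to right, this step is a hetero-Diels-Alder reaction of a diene with a heterodienophile.

In `CO[c:7]1[cH:5][cH:9]o[cH:8]1` the five-membered ring carries a methoxy group on C7, and C7 is bonded to C8 and C5. C8 and C9 are the two ring carbons bonded to the ring oxygen, so C8 stands next to the carbon with the methoxy group. In `C/[N:2]=[CH:6]/C1OCCO1` a methyl group sits on N2, and C6 carries a five-membered ring with two oxygens. Two bonds form: C9-C6 and C8-N2. C5-C7 rises to a double bond, C9-C5 drops to a single bond, C7-C8 drops to a single bond, and C6-N2 drops to a single bond. At the saddle point the reacting atoms form a ring of six atoms, and the transition state is exo.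

The saddle point and the minima on both sides were optimised at B3LYP-D3(BJ)/def2-SVP, and every other level here is a single point on those geometries. How high is the saddle point, what does each single point give, and how far does each stand from the reference?

What follows is electronic energy at B3LYP-D3(BJ)/def2-SVP in the gas phase, with each barrier counted from the separated molecules, wherever nothing else is named. The starting answer is a barrier of 18.9 kcal/mol above the separated molecules, in electronic energy at B3LYP-D3(BJ)/def2-SVP in the gas phase. The first single point gives a barrier of 24.4 kcal/mol above the separated molecules, in electronic energy at B3LYP-D3(BJ)/def2-TZVP//B3LYP-D3(BJ)/def2-SVP in the gas phase. The second brings a barrier of 20.7 kcal/mol above the separated molecules, in electronic energy at M06-2X/6-311+G(d,p)//B3LYP-D3(BJ)/def2-SVP in the gas phase. The third yields a barrier of 15.2 kcal/mol above the separated molecules, in electronic energy at PBE0-D3(BJ)/def2-SVP//B3LYP-D3(BJ)/def2-SVP in the gas phase. The fourth returns a barrier of 20.5 kcal/mol above the separated molecules, in electronic energy at ωB97X-D/def2-SVP//B3LYP-D3(BJ)/def2-SVP in the gas phase.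

What about the product end of the step? The level of the geometries has a reaction energy that comes to -10.0 kcal/mol between the separate, relaxed molecules of the two sides, in electronic energy at B3LYP-D3(BJ)/def2-SVP in the gas phase. The first single point has a reaction energy that comes to -3.2 kcal/mol between the separate, relaxed molecules of the two sides, in electronic energy at B3LYP-D3(BJ)/def2-TZVP//B3LYP-D3(BJ)/def2-SVP in the gas phase. The second has a reaction energy that comes to -12.6 kcal/mol between the separate, relaxed molecules of the two sides, in electronic energy at M06-2X/6-311+G(d,p)//B3LYP-D3(BJ)/def2-SVP in the gas phase. The third has a reaction energy that comes to -19.0 kcal/mol between the separate, relaxed molecules of the two sides, in electronic energy at PBE0-D3(BJ)/def2-SVP//B3LYP-D3(BJ)/def2-SVP in the gas phase. The fourth has a reaction energy that comes to -16.0 kcal/mol between the separate, relaxed molecules of the two sides, in electronic energy at ωB97X-D/def2-SVP//B3LYP-D3(BJ)/def2-SVP in the gas phase.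

This leaves the second half of the exam question, the shift of each barrier, taken in the same order of levels. With B3LYP-D3(BJ)/def2-SVP as the reference, B3LYP-D3(BJ)/def2-TZVP//B3LYP-D3(BJ)/def2-SVP gives a barrier, counted from the separated molecules, that is 5.5 kcal/mol higher, in electronic energy in the gas phase. For the second single point, with B3LYP-D3(BJ)/def2-SVP as the reference, M06-2X/6-311+G(d,p)//B3LYP-D3(BJ)/def2-SVP gives a barrier, counted from the separated molecules, that is 1.8 kcal/mol higher, in electronic energy in the gas phase. For the third, with B3LYP-D3(BJ)/def2-SVP as the reference, PBE0-D3(BJ)/def2-SVP//B3LYP-D3(BJ)/def2-SVP gives a barrier, counted from the separated molecules, that is 3.7 kcal/mol lower, in electronic energy in the gas phase. For the fourth, with B3LYP-D3(BJ)/def2-SVP as the reference, ωB97X-D/def2-SVP//B3LYP-D3(BJ)/def2-SVP gives a barrier, counted from the separated molecules, that is 1.6 kcal/mol higher, in electronic energy in the gas phase.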